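In `C[S@@:3](=[O:8])[CH2:4][CH:6]1CCCC1>>C[S:3][OH:8].C1CC[C:6](=[CH2:4])C1` the bonds to be made and broken are these: H6-O8 forms, H6-C6 breaks and C4-S3 breaks, while C6-C4 rises to a double bond. As drawn, from left to right, this step is a sulfoxide syn elimination.

The reactant `C[S@@:3](=[O:8])[CH2:4][CH:6]1CCCC1` is a neutral molecule with no formal charges drawn. Three groups stand on its sulfur atom S3: a methyl group, the terminal oxygen O8, drawn with a double bond to S3, and the methylene carbon C4. The drawing gives S3 a defined configuration. O8 bears no hydrogen in the reactant. C4 bears two hydrogens and links S3 to C6. C6 is a ring carbon, and it bears C4, H6 and its two ring neighbours; H6 is the one hydrogen on that carbon. The ring is saturated and has five carbons. Four of them carry no label, and none of their bonds appears among the changes. The methyl group on sulfur stands outside those changes as well. The path through the drawn bonds from O8 to H6 runs by way of S3, C4 and C6.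

One molecule gives two, and each atom of the reactant ends up in one of them. In `C[S:3][OH:8]`, S3 bears the methyl group and a singly bonded O8, O8 now bears the former H6, and the drawing gives S3 no defined configuration. In `[CH2:4]=[C:6]1CCCC1`, the new double bond joins C6 to C4 and stands outside the intact ring; C4 is a terminal methylene carbon with its two hydrogens, and C6 bears its two ring neighbours and no hydrogen.

B3LYP-D3(BJ)/def2-SVP for energies, geometries and harmonic frequencies alike, an ideal gas at 298.15 K and 1 atm; in this class one molecule passes through the saddle point, and barriers count from the reactant at its lowest located minimum. A Gibbs free energy of activation adds to the electronic barrier the changes in zero-point energy, thermal enthalpy and, times minus the temperature, entropy. This reaction's barrier: 24.0 kcal/mol in electronic energy, 20.9 kcal/mol in free energy; the correction is -3.1 kcal/mol. In the 66 reactions counted for this class the median correction is -4.0 kcal/mol, four in five from -4.8 kcal/mol to -3.1 kcal/mol; here it lies at the upper end of that range. A margin of 0.9 kcal/mol around the electronic barrier less 4.0 kcal/mol took in at least four in five of these reactions: keep it for a further reaction. Here: 20.0 kcal/mol with the median correction, 20.9 kcal/mol by the calculation: 0.9 kcal/mol apart, inside the margin. B3LYP-D3(BJ)/def2-SVP puts this step's electronic barrier too low: on the same geometries ωB97M-V/def2-TZVP gives 37.4 kcal/mol.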